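What sits on and next to the reacting atoms of `C[Si](C)(C)[C:5]1=[CH:7][CH2:10][CH2:6][CH:11]=[CH:2]1.Cl[C:8]#[CH:13]>>C[Si](C)(C)[c:5]1[cH:7][cH:10][cH:6][cH:11][cH:2]1.Cl[CH:8]=[CH2:13]`? In the six-membered ring of the cyclohexadiene, C10 and C6 are neighbouring methylene carbons, with H10 on C10 and H6 on C6. C10 is also bonded to C7, and C6 to C11. C7 is double-bonded to C5, which bears the trimethylsilyl group, and C11 is double-bonded to C2. In the alkyne, C8 bears the chlorine and C13 bears a hydrogen.

As drawn, from left to right, this step is a transfer of two hydrogens from a cyclohexadiene to an alkyne, drawn as one step.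

Which bonds to hydrogen change? The H10-C10 bond breaks and H10-C13 forms. The C6-H6 bond breaks and H6-C8 forms. Each hydrogen thus ends on the alkyne carbon named in its new bond.

What is new among the heavy atoms? C13-C8 drops from a triple to a double bond, and the new alkene is chloroethene: C8 bears the chlorine and the former H6, and C13 bears the former H10 beside its own hydrogen. C10-C6 gains double-bond character, and the new ring is a benzene ring, with one hydrogen each on C10 and C6 and the trimethylsilyl group on C5.

The geometries come from B3LYP-D3(BJ)/def2-SVP; the barriers, electronic energies in the gas phase, count from the separated molecules.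

This step's barrier is 21.7 kcal/mol at B3LYP-D3(BJ)/def2-SVP and 32.6 kcal/mol at ωB97M-V/def2-TZVP: it moves by +10.9 kcal/mol.

In its class the 46 steps computed alike have a median move of +11.0 kcal/mol; eight of ten moves range from +10.8 kcal/mol to +11.4 kcal/mol: this step lies inside that span.

What carries over to a next step computed alike is the barrier at B3LYP-D3(BJ)/def2-SVP plus the class's median, with an allowance of 0.4 kcal/mol, as an estimate of the barrier at ωB97M-V/def2-TZVP: for eight of ten or more of the counted steps the allowance was enough.

If nothing is added, this step's barrier at B3LYP-D3(BJ)/def2-SVP is 10.9 kcal/mol off the one at ωB97M-V/def2-TZVP; with the median added the sum reads 32.7 kcal/mol and misses by 0.1 kcal/mol: within the allowance.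

The 46 steps counted include this step.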